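`FC(F)(F)c1ccc([C:7]#[CH:1])cc1.C[B:6](C)[Cl:2]`

The bonds to be made are C7-B6 and C1-Cl2, the bond to be broken is B6-Cl2, and the drawing of the step carries all of these labels: `FC(F)(F)c1ccc([C:7]#[CH:1])cc1.C[B:6](C)[Cl:2]>>C[B:6](C)/[C:7](c1ccc(C(F)(F)F)cc1)=[CH:1]\[Cl:2]`. The step drawn here, read from left to right, is a haloboration of an alkyne, boron and the halogen adding to one side over four centres.

The left side holds two separate molecules. One of them, `[CH:1]#[C:7]c1ccc(C(F)(F)F)cc1`, is an aryl alkyne: a benzene ring with a carbon-carbon triple bond on one ring carbon and a trifluoromethyl group on the ring carbon opposite, in the para position. C7 is the alkyne carbon joined to the ring, and C1 is the alkyne end, with one hydrogen on it. The other molecule, `C[B:6](C)[Cl:2]`, is a small boron compound: B6 has two methyl groups and Cl2 on it, three neighbours in all, and no formal charge.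

The right side holds one molecule, `C[B:6](C)/[C:7](=[CH:1]\[Cl:2])c1ccc(C(F)(F)F)cc1`, an alkene with boron on one end and chlorine on the other. The atoms of both molecules on the left all appear in this one product, with none left over. Boron hangs on C7 through the new bond C7-B6, and chlorine hangs on C1 through the new bond C1-Cl2. B6-Cl2 is lost, and B6 and Cl2 are no longer neighbours. C7-C1 is a triple bond on the left and a double bond on the right. As drawn, B6 and Cl2 lie on the same side of that double bond, and the ring on C7 and the hydrogen on C1 share the other side. On the right, B6 has three carbon neighbours and no formal charge.

Each reaction energy is the difference between the separate, relaxed molecules of the two sides: what the product side has, less what the reactant side has; everything here is at B3LYP-D3(BJ)/def2-SVP in the gas phase, the geometries and harmonic frequencies too; in this class two molecules become one; free energies are for ideal gases at 298.15 K, each species at 1 atm. For this step the calculation gives a reaction energy of -12.5 kcal/mol in electronic energy and of 1.4 kcal/mol in free energy: its correction is +13.9 kcal/mol. +11.8 kcal/mol is the entropy term by itself: two freely moving molecules have become one, which trades translation and rotation for vibration; zero-point energy and thermal enthalpy make up the other +2.1 kcal/mol of the correction. Leaving the class aside and counting all 22,021 computed steps in which two molecules become one, none larger than 28 non-hydrogen atoms, the corrections centre on a median of +18.1 kcal/mol, with four in five between +16.1 kcal/mol and +19.7 kcal/mol; without a class to go by, the estimate is the electronic reaction energy plus 18.1 kcal/mol, give or take 2.0 kcal/mol. That count is mostly of cycloadditions, though, and a whole class of any kind can lie outside its margin, often at about 15 kcal/mol. +13.7 kcal/mol is the median correction of 62 counted steps of this one class; four in five of them lie from +12.6 kcal/mol to +14.6 kcal/mol; this step lies inside that range. The finer rule puts the reaction energy in free energy of a further step of the class at its electronic reaction energy plus 13.7 kcal/mol, margin 1.1 kcal/mol (how far that range reaches from its median); both margins are on the correction between the two kinds of energy, neither on the level's own error. Worked on this step, the rule by the count of molecules gives 5.6 kcal/mol; computed: 1.4 kcal/mol; 4.2 kcal/mol apart, outside the count's margin of 2.0 kcal/mol. With the class known, -12.5 kcal/mol plus 13.7 kcal/mol comes to 1.2 kcal/mol, which leaves 0.2 kcal/mol to the computed 1.4 kcal/mol, inside the class's margin of 1.1 kcal/mol; on this step the class's rule is the closer of the two.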